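What can be said before any calculation? The azide `CC[N:5]=[N+:4]=[N-:1]` carries an ethyl group on N5, while its other end, N1, carries no group at all. N4 stands between them with the formal positive charge. The alkyne `COC(=O)C[C:9]#[CH:2]` has a hydrogen on C2. C9 bears a methylene, and that methylene stands between C9 and the carbonyl of the ester group. Each molecule thus offers two ends, and two ends on each side allow two pairings.

Which bonds does each pairing make? On the substituted carbon at terminal nitrogen path, drawn as `CC[N:5]=[N+:4]=[N-:1].COC(=O)C[C:9]#[CH:2]>>CC[n:5]1[n:4][n:1][c:9](CC(=O)OC)[cH:2]1`, N5-C2 forms and N1-C9 forms, and the product is `CCn1cc(CC(=O)OC)nn1`. On the substituted carbon at substituted nitrogen path, drawn as `CC[N:5]=[N+:4]=[N-:1].COC(=O)C[C:9]#[CH:2]>>CC[n:5]1[n:4][n:1][cH:2][c:9]1CC(=O)OC`, N5-C9 forms and N1-C2 forms, and the product is `CC[n:5]1[n:4][n:1][cH:2][c:9]1CC(=O)OC`. Both products are rings of five atoms, built from N5, N4, N1, C2 and C9. Where do the groups land? In the product of the path joining N5 to C9, the ethyl group and the methylene arm stand on neighbouring ring atoms. In the other product, N5 has C2 with its hydrogen as neighbour, and the methylene arm stands on C9 next to N1.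

What might the structures alone lead one to anticipate? The forecaster reasoned that the ethyl group and the ester-bearing arm would have to approach each other on the path joining N5 to C9. That approach was expected to add to the barrier of that path. The forecaster argued that a mild pull of the ester through the methylene would make C2 the slightly better partner for N5. Both effects should point the same way and should be small. The forecaster expected that the substituted carbon at terminal nitrogen path would have the lower barrier, and it guessed the width of the gap as well.

Unless the sentence names something else, read every energy as electronic energy at ωB97M-V/def2-TZVP on geometries from B3LYP-D3(BJ)/def2-SVP in the gas phase and every barrier as measured from the separated molecules. Turning to the two barriers: the blind forecast that the substituted carbon at terminal nitrogen path would have the lower barrier does not hold: the barrier in electronic energy above the separated molecules at ωB97M-V/def2-TZVP//B3LYP-D3(BJ)/def2-SVP in the gas phase on the substituted carbon at terminal nitrogen path, 19.3 kcal/mol, is higher than that on the substituted carbon at substituted nitrogen path, 17.4 kcal/mol. The blind forecast of 1.2 kcal/mol for the gap by which the substituted carbon at terminal nitrogen path would lie below the other, both barriers taken in electronic energy above the separated molecules at ωB97M-V/def2-TZVP//B3LYP-D3(BJ)/def2-SVP in the gas phase, came out 3.1 kcal/mol too large.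

Two energies are one thing; what has to be known next is what each saddle point looks like. For what follows, bond orders are Wiberg bond orders in the IAO basis, at B3LYP-D3(BJ)/def2-SVP. At both saddle points the reacting atoms form a ring of five atoms. How much of each new bond exists there? Take N5 with C2 and N1 with C9: N5-C2 has made 22% of its change in bond order at the transition state of the substituted carbon at terminal nitrogen path, and N1-C9 has made 20% of its change in bond order. Is one of these two bonds running ahead of its partner? At the transition state of the substituted carbon at terminal nitrogen path, N5-C2 and N1-C9 are about equally far along. Now the rival pairing, N5 with C9 and N1 with C2: N5-C9 has made 21% of its change in bond order at the transition state of the substituted carbon at substituted nitrogen path, and N1-C2 has made 24% of its change in bond order. The same question applies here. At the transition state of the substituted carbon at substituted nitrogen path, N1-C2 and N5-C9 are about equally far along. Where on the way to the products do the saddle points stand? The transition state is early in both paths. And do the two paths part company in how much bonding they have made at that point? The two paths are about the same in the mean share of their change in bond order that the two forming bonds have made and the synchronicity, all at the transition state.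

What, then, separates the two saddle points in energy, and which path does that separation single out? The barrier in electronic energy above the separated molecules at ωB97M-V/def2-TZVP//B3LYP-D3(BJ)/def2-SVP in the gas phase of the substituted carbon at terminal nitrogen path lies 1.9 kcal/mol above that of the substituted carbon at substituted nitrogen path, and the substituted carbon at substituted nitrogen path is favoured over the substituted carbon at terminal nitrogen path, of the paths computed.

A careful reader still has the two products to ask about. How do their reaction energies compare? The reaction energy in electronic energy between the separate, relaxed molecules of the two sides at ωB97M-V/def2-TZVP//B3LYP-D3(BJ)/def2-SVP in the gas phase on the substituted carbon at terminal nitrogen path, -78.4 kcal/mol, is lower than that on the substituted carbon at substituted nitrogen path, -77.1 kcal/mol.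

One check remains: what do the two barriers look like at the level that supplied the geometries? The barrier in electronic energy above the separated molecules at B3LYP-D3(BJ)/def2-SVP in the gas phase on the substituted carbon at terminal nitrogen path, 13.9 kcal/mol, is higher than that on the substituted carbon at substituted nitrogen path, 10.9 kcal/mol.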